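The bonds to make in `[N-:5]=[N+:6]=[O:4].CC(C)O[CH:2]=[CH2:1]>>CC(C)O[C@@H:2]1[O:4][N:6]=[N:5][CH2:1]1` are O4-C2 and N5-C1: both form in this step, nothing is cut outright, and C2-C1 and O4-N6 each drop to a single bond. Nitrous oxide is a chain of three atoms, N5, N6 and O4, drawn with a formal negative charge on the terminal nitrogen N5 and a formal positive charge on the central nitrogen N6. Isopropyl vinyl ether is an alkene with an ether oxygen on C2; that carbon carries one hydrogen, and the ether oxygen carries the isopropyl group on its other side. C1, the other alkene carbon, is a plain methylene end with two hydrogens. The product has a new five-membered ring of one oxygen, two nitrogens and two carbons. In it C2 bears the ring oxygen next to the isopropoxy group, and C1 bears a ring nitrogen.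

Of this reaction's class 32 reactions are computed by us and summarised on a card (the numbers of one class's reactions, counted together); each is, as drawn, a 1,3-dipolar cycloaddition of nitrous oxide to an alkene; without exception they pair nitrous oxide with N-allylmaleimide, or a monosubstituted or 1,1-disubstituted alkene; the card takes, of each reaction, the path that bonds the substituted carbon of the alkene to the oxygen end of the dipole. Energies are electronic energies at ωB97M-V/def2-TZVP//B3LYP-D3(BJ)/def2-SVP in the gas phase; a barrier counts from the separated molecules. From 27.0 kcal/mol to 28.4 kcal/mol run the middle eight tenths of the card's barriers; the median of all is 27.8 kcal/mol. With each member left out in turn, the median of the others misses its barrier by 0.6 kcal/mol on the mean and comes within two kcal/mol for 97% of them. The card's estimate for this reaction, made without it, comes to 27.8 kcal/mol. Computed, this reaction's barrier comes to 26.0 kcal/mol. Against the card's middle eight tenths this barrier lies under the span's lower end. By 1.8 kcal/mol the estimate is too high: a miss larger than the card's mean error, 0.6 kcal/mol. At the saddle point, for O4-C2 the card's middle eight tenths run from 2.11 Å to 2.23 Å, the card's estimate is 2.12 Å, the calculated length 2.23 Å; for N5-C1 the card's middle eight tenths run from 1.91 Å to 2.01 Å, the card's estimate is 1.97 Å, the calculated length 1.97 Å.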